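`CC[C:3]1=[CH:9][C:6](=O)[C@@H:5]1F`

Fluorine sits on C5, which also holds one hydrogen. One neighbour of C5, C3, carries an ethyl group. Its other neighbour, C6, is the carbonyl carbon, with the oxygen double-bonded to it. C9 is bonded to C3 and C6 and bears one hydrogen, and a double bond joins it to C3. The whole molecule is `CC[C:3]1=[CH:9][C:6](=O)[C@@H:5]1F`, a ring of four carbon atoms with a ketone and one double bond in the ring. C5 is its one stereocentre, drawn with a defined configuration.

With the atoms numbered, the change reads `CC[C:3]1=[CH:9][C:6](=O)[C@@H:5]1F>>CC/[C:3]([CH:9]=[C:6]=O)=[CH:5]/F`. The ring opens at C6-C5: this bond breaks, and it is the one bond lost outright. C6-C9 rises to a double bond, so C6 ends up doubly bonded to both C9 and its oxygen. C3-C5 rises to a double bond. C9-C3 drops to a single bond. Nothing enters or leaves, so reactant and product are isomers.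

The product is the open chain `CC/[C:3]([CH:9]=[C:6]=O)=[CH:5]/F`. Every group stays on the carbon it started on. The fluorine and the hydrogen remain on C5, which is now the end carbon of a double bond. The ethyl group remains on C3, the branch point of the chain, joined to C5 by the double bond and to C9 by a single bond. C9 keeps its hydrogen and stands between C3 and C6, and the oxygen closes the other end of the chain on C6. C5 has stopped being a stereocentre. The stereochemistry now lies in the double bond at C3 and C5: as drawn, the fluorine is on the same side as C9 and opposite the ethyl group.

A card of this reaction's class is counted over 30 reactions that we have computed ourselves, each with a path that joins its two ends; each is, as drawn, an electrocyclic ring opening of a cyclobutenone to a vinylketene; all of them are computed here along the path that forms the new stereogenic double bond in the (Z) form, and start from a 4-fluorocyclobutenone with a group at position 3. A barrier counts from the minimum at the reactant end of the path; all energies are electronic, at ωB97M-V/def2-TZVP//B3LYP-D3(BJ)/def2-SVP in the gas phase. The card's median barrier is 26.0 kcal/mol, and eight of ten of its barriers lie between 24.6 kcal/mol and 38.5 kcal/mol. As an estimate for a member left out, the median of the others has a mean absolute error of 3.0 kcal/mol; for 77% of the members it lies within two kcal/mol. For this reaction the estimate, the median of the other members, is 26.0 kcal/mol. Calculated, the barrier is 38.5 kcal/mol. Against the card's middle eight tenths this barrier lies at the span's upper edge. The estimate came out 12.5 kcal/mol too low, a miss larger than the card's mean error of 3.0 kcal/mol. At the saddle point, C6-C5: between 2.07 Å and 2.12 Å in eight of ten of the card's reactions, 2.10 Å by the card's estimate, 2.12 Å in the calculation. By how far its bonds have changed, this is a central transition state.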